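What barrier does the step `C[CH:6](C)O.N[NH:3][CH:2]=O>>C[C:6](C)(O)[CH:2]=O.N[NH2:3]` carry, and where does that barrier stand among the steps of its class? The bonds to be made are C6-C2 and H6-N3, and those to be broken are C6-H6 and N3-C2. The bonds that change in this step: a carbon-carbon bond forms, a hydrogen-nitrogen bond forms, a carbon-hydrogen bond breaks and a carbon-nitrogen bond breaks; the members of its class, steps that start from two molecules, drawn from a public data set and recomputed here, share this pattern. Membership goes by the changing bonds and by which of them share an atom, not by what else the molecules bear; the largest member has 10 non-hydrogen atoms. The molecule `C[CH:6](C)O` is isopropyl alcohol, and its secondary carbon C6 bears two methyl groups, a hydroxyl group and H6. The partner `N[NH:3][CH:2]=O` is formyl hydrazine. Its N3 bears an amino group, one hydrogen of its own and C2. The formyl carbon C2 bears a hydrogen and a doubly bonded oxygen, and N3-C2 is the amide bond of this hydrazide. Both reactants are neutral, and neither holds a ring as drawn. In the same step H6 leaves C6 for N3 and C2 leaves N3 for C6, so the formyl group and H6 trade places. At the saddle point C6, H6, N3 and C2 stand in a ring of four atoms. New in `C[C:6](C)(O)[CH:2]=O` is the C6-C2 bond: C6 now bears the formyl carbon in place of H6, which gives an aldehyde with a hydroxyl group on the neighbouring carbon. New in `N[NH2:3]`, hydrazine, is the H6-N3 bond: N3 now bears the former H6 in place of C2. Barriers from the separated molecules, in electronic energy, in the gas phase, on geometries optimised at B3LYP-D3(BJ)/def2-SVP. Between B3LYP/def2-SVP and B3LYP-D3(BJ)/def2-SVP this step's barrier moves by -6.7 kcal/mol: from 80.5 kcal/mol to 73.8 kcal/mol. Of its class 130 steps are computed alike: for them that move has a median of -6.1 kcal/mol, and eight of ten lie between -7.7 kcal/mol and -4.8 kcal/mol: this step lies inside that span. What carries over to a next step computed alike is the barrier at B3LYP/def2-SVP plus the class's median, with an allowance of 1.6 kcal/mol, as an estimate of the barrier at B3LYP-D3(BJ)/def2-SVP: the sum lay that near in eight of ten or more of the steps counted. This step itself: 80.5 kcal/mol at B3LYP/def2-SVP against 73.8 kcal/mol at B3LYP-D3(BJ)/def2-SVP, 6.7 kcal/mol apart; with the median added 74.4 kcal/mol, 0.6 kcal/mol apart: within the allowance. This step is one of the 130 steps counted.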